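`C1C[N+:3]([O-:9])=[CH:4]C1.N#CC[C:1]#[CH:6]>>N#CC[C:1]1=[CH:6][O:9][N:3]2CCC[C@@H:4]21`

`C1C[N+:3]([O-:9])=[CH:4]C1.FC(F)[C:1]#[CH:6]>>FC(F)[C:1]1=[CH:6][O:9][N:3]2CCC[C@@H:4]21`

One class holds both reactions shown: taken from left to right as drawn, either one is a 1,3-dipolar cycloaddition of a nitrone to an alkyne.

Both the cyanomethyl member and the difluoromethyl member start from one and the same partner on the left: a five-membered cyclic nitrone, with N3 and C4 in the ring, a double bond between them, and O9 on N3. N3 carries a positive formal charge and O9 a negative one. Beside the nitrone stands a terminal alkyne, with a triple bond C1-C6 and a hydrogen on C6. On the right, each member has one neutral bicyclic product. That product has two bonds the left-hand side lacks: C4-C1 and O9-C6. They close a second five-membered ring, made of C1, C6, O9, N3 and C4, which shares the N3-C4 edge with the original ring. As drawn, no bond is gone outright. C4-N3 drops to a single bond, and C1-C6 drops to a double bond. The formal charges on N3 and O9 are gone. One group separates the two members: the cyanomethyl member has a cyanomethyl group on C1, the difluoromethyl member a difluoromethyl group on C1. On both sides of each reaction, that group sits directly on C1, an atom whose bonds change.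

Either member's reaction energy is a difference between the separate, relaxed molecules of the two sides: right-hand side less left-hand side; the structures of reactants and products were optimised once, at B3LYP-D3(BJ)/def2-SVP, and both levels use them; what is compared throughout is the electronic reaction energy in the gas phase; lower means more negative or less positive, and a lower member is named only where the two differ by more than 1.0 kcal/mol.

The cyanomethyl member has a reaction energy of -52.4 kcal/mol at B3LYP-D3(BJ)/def2-SVP, the difluoromethyl member one of -57.0 kcal/mol; the two differ by 4.6 kcal/mol, with the difluoromethyl member the lower.

At ωB97M-V/def2-TZVP, -52.4 kcal/mol is computed as the reaction energy of the cyanomethyl member, -56.6 kcal/mol as that of the difluoromethyl member: the difluoromethyl member is lower in reaction energy by 4.2 kcal/mol.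

The difluoromethyl member's reaction energy less the cyanomethyl member's equals the energy of an exchange on paper, in which the difluoromethyl member's reaction runs forwards and the cyanomethyl member's backwards.

The shifts from B3LYP-D3(BJ)/def2-SVP to ωB97M-V/def2-TZVP are 0.0 kcal/mol (the cyanomethyl member) and +0.4 kcal/mol (the difluoromethyl member); the difference was -4.6 kcal/mol and becomes -4.2 kcal/mol: a change of 0.4 kcal/mol.

For this class the count runs over 293 pairs, which draw on 297 reactions: the median shift of a reaction energy is 0.9 kcal/mol in size, the median change of a difference 0.7 kcal/mol; eight in ten differences change by 1.9 kcal/mol or less; a lower member is named at B3LYP-D3(BJ)/def2-SVP in 188 pairs; at ωB97M-V/def2-TZVP that member stays lower in 174, gives way in none, and the call is too close in 14; this pair was itself counted.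

Given a further pair from this class, take the difference at ωB97M-V/def2-TZVP to be its value at B3LYP-D3(BJ)/def2-SVP: within 1.9 kcal/mol of that value eight times out of ten; the ranking is kept in 174 of 188 ranked pairs; for a single reaction energy the median shift is 0.9 kcal/mol, above the difference's 0.7 kcal/mol yet under two times that; the counts compare one setting with the other and give no verdict on either level.

For this pair the rule is off by 0.4 kcal/mol, a miss within the 1.9 kcal/mol that covers eight pairs in ten; at B3LYP-D3(BJ)/def2-SVP as at ωB97M-V/def2-TZVP, the lower reaction energy belongs to the difluoromethyl member.

How often such an estimate holds was counted on some computed cases of the class; for further cases it may hold less often.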